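Here is the step on the board: `COC(=O)C[N+:5](=[CH2:7])[O-:1].CC/[CH:9]=[CH:3]/C>>CC[C@H:9]1[O:1][N:5](CC(=O)OC)[CH2:7][C@@H:3]1C`. Look at what sits on the reacting atoms. C7 is a methylene end, doubly bonded to N5, and N5 also carries O1 and a methylene that leads to the ester group. On the alkene, C3 bears a methyl group and C9 bears an ethyl group.

As drawn, from left to right, this step is a 1,3-dipolar cycloaddition of a nitrone to an alkene.

Which bonds have to change? Two bonds form, C7-C3 and O1-C9, and the product is a five-membered ring holding O1, N5, C7, C3 and C9. C7-N5 drops to a single bond, and C3-C9 drops to a single bond. A word on terms: by bond order is meant the Wiberg bond order in the IAO basis, by charge the IAO charge, at B3LYP-D3(BJ)/def2-SVP.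

What would you predict from the drawing alone? The forecaster reasoned that the pairing had no strong frontier-orbital bias and that an internal alkene would need a higher climb than a terminal one. The forecaster thought that C7 would be the softer terminus with the larger coefficient and that C3 would be the easier end to reach. The forecaster expected the bond to O1 to form at longer range and further along the coordinate. The forecaster concluded that C7-C3 would be the closer of the two at the transition state and the further along in bond order.

Now open the saddle point. The optimised structure has lengths of 2.19 Å for C7-C3 and 2.18 Å for O1-C9 at the transition state. The forecast of 2.15 Å for C7-C3 was 0.04 Å too short, which counts as a hit. The forecast of 2.30 Å for O1-C9 was 0.12 Å too long, which counts as a hit. For scale, the finished ring has C7-C3 measuring 1.54 Å at the product end of the path and O1-C9 measuring 1.45 Å.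

How far has each new bond come? C7-C3 has made 38% of its change in bond order at the transition state, and O1-C9 has made 34% of its change in bond order. The bond order of C7-C3 at the transition state, 0.38, is larger than that of O1-C9, 0.31. The blind forecast that C7-C3 would be further along than O1-C9 at the transition state stays open: the calculation does not settle it. Meanwhile the two bonds drawn double show a bond order of 1.37 for C7-N5 at the transition state and a bond order of 1.52 for C3-C9.

Where on the path does that leave you? This is an early transition state, and the path runs in one stage.

How high is the climb? The level is ωB97M-V/def2-TZVP//B3LYP-D3(BJ)/def2-SVP in the gas phase, the energies are given in electronic energy and a barrier is counted from the complex of the two partners, unless something else is named. The path computed for this step runs through the exo saddle point, though the endo one is lower in energy. The calculation arrives at a barrier that comes to 18.2 kcal/mol above the complex of the two partners, in electronic energy at ωB97M-V/def2-TZVP//B3LYP-D3(BJ)/def2-SVP in the gas phase. The blind forecast of 17.0 kcal/mol for the barrier in electronic energy above the complex of the two partners at ωB97M-V/def2-TZVP//B3LYP-D3(BJ)/def2-SVP in the gas phase was 1.2 kcal/mol too low, which counts as a hit.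

And where does the step end? The path finishes at a reaction energy of -32.8 kcal/mol between the minima at the two ends of the path, in electronic energy at ωB97M-V/def2-TZVP//B3LYP-D3(BJ)/def2-SVP in the gas phase.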